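`C=[C:5](N)[CH:7](C)[C:6](C)=[O:1].[OH2:4]`

Read the ketone from its carbonyl group: C6 is double-bonded to O1 and carries a methyl group, and its neighbour C7 carries a methyl group, one hydrogen and C5, a carbon with an amino group and a methylene end. The second molecule is plain water, with H4 as one of the hydrogens on O4: `C=[C:5](N)[CH:7](C)[C:6](C)=[O:1].[OH2:4]>>C=[C:5](N)[C:6](C)([OH:1])[CH:7](C)[OH:4]`. The steps classed with this one are steps that start from two molecules, taken from a public data set and computed anew; they share one pattern of bonds with it: a carbon-carbon bond forms, a carbon-oxygen bond forms, a hydrogen-oxygen bond forms, a carbon-carbon bond breaks, a hydrogen-oxygen bond breaks and a carbon-oxygen double bond becomes a single bond. Of a structure only the changing bonds, and which of them have an atom in common, decide on membership; 10 non-hydrogen atoms is the largest member's size.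

Start with the carbon skeleton of `C=[C:5](N)[CH:7](C)[C:6](C)=[O:1]`. C5 and C6 share C7 as their common neighbour. C7-C5 breaks and C6-C5 forms, and C5 changes its neighbour from C7 to the carbonyl carbon. Water `[OH2:4]` supplies the other two new bonds, and it is pulled apart to do so. Its oxygen goes to C7: C7-O4 forms and O4-H4 breaks. Its hydrogen H4 goes to the carbonyl oxygen: O1-H4 forms and C6-O1 drops to a single bond. At the saddle point the reacting atoms C5, C6, C7, O1, O4 and H4 form a ring of six atoms. The product `C=[C:5](N)[C:6](C)([OH:1])[CH:7](C)[OH:4]` has two hydroxyl groups on neighbouring carbons. C6 now bears O1, a methyl group, C5 and C7, while C7 bears O4, a methyl group, one hydrogen and C6.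

Both barriers count from the separated molecules, at B3LYP-D3(BJ)/def2-SVP, with geometries and harmonic frequencies of that level, as ideal gases at 298.15 K and 1 atm each; in this class two molecules meet at the saddle point. To the electronic barrier are added the changes in zero-point energy and thermal enthalpy and the entropy term, which is minus the temperature times the change in entropy. A correction of +11.1 kcal/mol leads from this step's barrier of 53.7 kcal/mol in electronic energy to 64.8 kcal/mol in free energy. At the saddle point the two partners travel and tumble as one body; the free motion that is lost shows in the entropy term, +12.2 kcal/mol by itself. Among 33 steps of this class the correction runs from +9.7 kcal/mol to +11.7 kcal/mol in four cases of five, with +10.9 kcal/mol as its median; the step told here lies inside that range. Adding 10.9 kcal/mol to the electronic barrier of each of these steps gave the one in free energy to within 1.2 kcal/mol in at least four cases in five: the margin to keep. Checked on this step itself: 64.6 kcal/mol from the rule, 64.8 kcal/mol from the calculation, a distance of 0.2 kcal/mol, inside the margin. B3LYP-D3(BJ)/def2-SVP puts this step's electronic barrier too low: on the same geometries ωB97M-V/def2-TZVP gives 60.9 kcal/mol.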